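Bonds to make and break in `CC(C)C[CH2:3][CH2:8][Se@@:7](C)=[O:4]>>CC(C)C[CH:3]=[CH2:8].C[Se:7][OH:4]`: H3-O4 forms, H3-C3 breaks, C8-Se7 breaks, Se7-O4 drops to a single bond, and C3-C8 rises to a double bond.

As drawn, from left to right, this step is a selenoxide syn elimination.

Notes for later, starting from the left side. The reactant `CC(C)C[CH2:3][CH2:8][Se@@:7](C)=[O:4]` is one neutral molecule, drawn with no formal charges anywhere. Its selenium, Se7, is a stereocentre as drawn and carries three things: a methyl group, the oxygen O4 through a drawn double bond, and the carbon C8. That methyl group is a spectator and stays on Se7 throughout the step.

Now walk out along the chain. C8 is a methylene, bonded to Se7 on one side and to C3 on the other. C3 is a methylene too, and it carries H3, a second hydrogen and an isobutyl group. The second hydrogen on C3 and the two hydrogens on C8 stand on no list of changing bonds, and the branched end of the isobutyl group is a spectator as well.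

Worth keeping in view: the named atoms read as one connected chain, H3 on C3, C3 on C8, C8 on Se7, Se7 on O4. The hydrogen that changes partner and the oxygen that receives it sit at the two ends of that chain. All of it lies within a single molecule, and this one molecule gives two.

On the right, `[CH2:8]=[CH:3]CC(C)C` is the alkene, with its new double bond between C3 and C8: C8 is now a methylene end, and C3 bears one hydrogen and the isobutyl group. The other product, `C[Se:7][OH:4]`, is a selenenic acid: Se7 bears the methyl group and O4, and O4 now bears the former H3.

B3LYP-D3(BJ)/def2-SVP for energies, geometries and harmonic frequencies alike, an ideal gas at 298.15 K and 1 atm; in this class one molecule passes through the saddle point, and barriers count from the reactant at its lowest located minimum.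

Added here are the changes in zero-point energy and thermal enthalpy and the entropy term, which is minus the temperature times the change in entropy.

The barrier goes from 18.7 kcal/mol in electronic energy to 15.5 kcal/mol in free energy: by -3.2 kcal/mol.

Over 69 counted reactions of the class: a median of -3.6 kcal/mol, -4.3 kcal/mol to -3.0 kcal/mol for four in five; here it lies inside that range.

For a further reaction of the class: its electronic barrier less 3.6 kcal/mol, margin 0.7 kcal/mol: enough in at least four of five counted reactions.

18.7 kcal/mol less 3.6 kcal/mol leaves 15.1 kcal/mol; computed: 15.5 kcal/mol; the gap, 0.4 kcal/mol, lies inside the margin. This step's electronic barrier is better taken from ωB97M-V/def2-TZVP, which on the same geometries gives 26.4 kcal/mol.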